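What could the forecaster see, and what was hidden? It had the two drawn structures, the list of bonds that change, and the level and medium of the calculation. It saw no energy, no length and no bond order.

What do the structures show? The reactant `O=[C:8]1C[CH:3]([NH2:7])[NH:5]1` is a ring of four atoms in which the carbonyl carbon C8 is bonded to the ring nitrogen N5, and N5 to the carbon C3, which carries the amino nitrogen N7 outside the ring. The product `[H]/[N:5]=[CH:3]/C[C:8](=O)[NH2:7]` is an open chain. Between the two pictures C8-N7 forms, C8-N5 breaks and N7-C3 breaks, and C3-N5 rises to a double bond. The four reacting atoms make up a ring of four at the saddle point.

How did the forecaster reason toward a barrier? It reasoned that three bonds changing at once should be costly. The forecaster argued that N7 would have to reach C8 in a geometry forced by the small ring. The forecaster judged N5 a poor leaving group without a proton, and it thought that the framework would give no help to developing charges. The forecaster assumed that some help would come from the lone pair on N7 and from the imine character growing at N5. It expected a barrier of the kind it thought typical of neutral amide exchanges.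

What did it expect of the geometry? The forecaster pictured C8-N5 as the bond most advanced in breaking, and it expected N7-C3 to be stretched slightly less. The forecaster thought that a clearly exothermic step would be balanced against a demanding reorganisation of bonds, so it expected a central transition state.

What does the saddle point look like? The calculation gives 1.76 Å for C8-N7 and 2.17 Å for C8-N5 and 1.62 Å for N7-C3 at the transition state. For what comes next, by bond order is meant the Wiberg bond order in the IAO basis, by charge the IAO charge, at B3LYP-D3(BJ)/def2-SVP on the data set's geometries. On how far the two breaking bonds have changed: C8-N5 has made 72% of its change in bond order at the transition state, and N7-C3 has made 27% of its change in bond order. For the forming bond, C8-N7 has made 48% of its change in bond order. On the average of the three: the three forming and breaking bonds have made 49% of their change in bond order on average. The calculation also gives a C3-N5 bond order of 1.23 and a synchronicity of 0.76 at the transition state.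

How high is the saddle point? A word on conventions: energies are given in electronic energy at B3LYP-D3/TZVP in the gas phase, unless something else is named, and a barrier is counted from the reactant as the data set optimised it on its own. The saddle point and the energies, at B3LYP-D3/TZVP, come from the RGD1 data set, which assigned the saddle point to this reaction with a trained classifier and reports no path followed from it at a DFT level; ours, on the data set's geometries, are the bond orders and charges, at B3LYP-D3(BJ)/def2-SVP. The calculation gives a barrier of 67.4 kcal/mol in electronic energy at B3LYP-D3/TZVP in the gas phase (above the reactant as the data set optimised it on its own). Between the two sides it gives a -8.6 kcal/mol reaction energy in electronic energy at B3LYP-D3/TZVP in the gas phase (between the molecules of the two sides, each as the data set optimised it on its own). For the back reaction there is a reverse barrier in electronic energy at B3LYP-D3/TZVP in the gas phase (above the product as the data set optimised it on its own) that comes to 76.0 kcal/mol.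

What became of each item? On the barrier: the blind forecast of 42.0 kcal/mol for the barrier in electronic energy at B3LYP-D3/TZVP in the gas phase (above the reactant as the data set optimised it on its own) was 25.4 kcal/mol too low. On the ring amide bond: the blind forecast of 2.00 Å for C8-N5 at the transition state was 0.17 Å too short. On the bond to the amino nitrogen: the forecast of 1.95 Å for N7-C3 was 0.33 Å too long. On the position of the saddle point: the blind forecast that the transition state would be central holds: the transition state is central.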